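In `O=[C:3]=[CH:9]/[CH:5]=[C:7](/c1ccc(Cl)cc1)[CH:2]=[CH2:6]>>O=[C:3]1[CH2:6][CH:2]=[C:7](c2ccc(Cl)cc2)[CH:5]=[CH:9]1` one bond has to be made, C3-C6, and no bond has to be broken outright; the other five bonds that change only change their order. As drawn, from left to right, this step is a six-electron ring closure of a dienylketene to a cyclohexa-2,4-dienone.

Note to self: walk the open chain of the reactant from the ketene end. The oxygen sits on C3, C3 is doubly bonded to C9, C9 is singly bonded to C5, C5 is doubly bonded to C7, C7 is singly bonded to C2, and C2 is doubly bonded to C6. That makes six carbons in a row, with C3 and C6 at the two ends. On the C5-C7 double bond, C9 and C2 stand cis as drawn.

Now the bookkeeping, bond by bond. C3-C6 forms and closes the ring. C3-C9 drops to a single bond. C9-C5 rises to a double bond. C5-C7 drops to a single bond. C7-C2 rises to a double bond. C2-C6 drops to a single bond. Along the carbon chain, three carbon-carbon double bonds go in and two come out, and the new C3-C6 bond takes the place of the third. The carbon-oxygen double bond on C3 is drawn the same on both sides.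

The product is a six-membered ring of C3, C6, C2, C7, C5 and C9, all carbon. C3 is now a ketone carbon flanked by C6 and C9, and C6 is a ring methylene. The two ring double bonds are C2-C7 and C5-C9, joined through the single bond C5-C7.

What the reacting atoms carry: the one substituent of the step is a para-chlorophenyl group on C7, and it comes through unchanged. C7 has no hydrogen. C2, C5 and C9 carry one hydrogen each, on both sides of the arrow. C6 starts as a terminal methylene and keeps its two hydrogens, and C3 has no hydrogen at all, so no hydrogen moves here. At the two atoms of the new bond, the only things attached outside the carbon chain are the oxygen on C3 and the two hydrogens on C6. The aryl-bearing C7 lies two bonds from C6 and three bonds from C3.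

How far a bond has come means the share that it has made of its change in Wiberg bond order between the path's two ends; energies are electronic, at B3LYP-D3(BJ)/def2-SVP, in the gas phase, counted from the minimum at the reactant end of the path. This step's barrier is 6.8 kcal/mol and its reaction energy -28.2 kcal/mol. The saddle point has C3-C6 at 2.20 Å (bond order 0.28). At the saddle point the forming bond has come 28% of its way; its class, 94 steps computed alike, has a median of 28%, with eight of ten from 25% to 29%: this step lies at that median. Halved at the median of their reaction energies, -28.2 kcal/mol, these steps show a median of 27% at the saddle points of the more downhill half and of 28% in the other half: within a point of each other: in this class the two halves do not part; this step is of the more downhill half. Three classes computed alike, in the order of their median reaction energies, each with that median and with the median of how far the bonds have come at its saddle points: a Diels-Alder reaction, 3,848 steps: -34.9 kcal/mol, 35%; this step's class, 94 steps: -28.2 kcal/mol, 28%; a Cope rearrangement, 509 steps: -2.0 kcal/mol, 49%. Within 3 points of the median of this step's class: there lie eight of ten or more of its steps, and so much a next step of the class has to allow for.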